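The structures as drawn: `C(N(c1c(nn([c:3]1)-c1ccccc1)-c1ccccc1)C(=O)c1cccc(C#N)c1)[CH:2]=[CH2:8]>>c1(cc(C(N2C[C@@H:2]([c:3]3n(nc(c32)-c2ccccc2)-c2ccccc2)[CH2:8])=O)ccc1)C#N`. In the reactant, C3 is a pyrazole ring carbon that bears the unpaired electron and no substituent. Its ring neighbours are the nitrogen carrying a phenyl group and the carbon carrying the amide nitrogen. That amide nitrogen also holds an aroyl group with a cyano group on its ring, and an allyl group whose inner alkene carbon is C2 and whose terminal methylene carbon is C8. C2-C3 forms, and C8-C2 becomes a single bond. The product carries the unpaired electron on C8.

Read left to right, the step is a five-membered ring closure by an aryl radical onto an allyl group.

The forecaster reasoned that an unpaired electron in the ring plane would make C3 very reactive. A strong new bond replacing a pi bond should make the step strongly exothermic, so the transition state should be early, with a long forming bond. The forecaster argued that the splayed outer angles of a five-membered ring would turn the radical orbital away from the tether. It expected that to raise the barrier above that of a benzene analogue, along with some energy paid for rotating the allyl group. The tether should shorten the forming bond slightly.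

The saddle point has a C2-C3 separation of 2.22 Å at the transition state. The guess of 2.25 Å for C2-C3 is 0.03 Å longer than the calculated value. The ring bond in the product shows a C2-C3 separation of 1.51 Å in the path's last minimum. Across the three structures, the computation returns C8-C2 at 1.33 Å at the reactant end of the path, then C8-C2 at 1.36 Å at the transition state and C8-C2 at 1.48 Å at the product end of the path.

Now the height of the step. Behind both geometries and energies stands OrbMol v2, a neural network potential. Numbers mean gas-phase electronic energy, measured from the starting minimum. The computation returns a barrier that comes to 4.2 kcal/mol. The blind guess of 8.0 kcal/mol for the barrier lies 3.8 kcal/mol over the calculated value. Last comes a reaction energy that comes to -27.2 kcal/mol between the minima at either end. The path began from a single initial conformer. The potential stands in for ωB97M-V in def2-TZVPD.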